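The drawn reaction shows the reacting atoms and the groups that stand on them: `C[N+:4](=[CH2:1])[N-:6]C(=O)C(F)(F)F.Clc1ccc([C:9]#[CH:2])cc1>>C[N:4]1[CH2:1][C:9](c2ccc(Cl)cc2)=[CH:2][N:6]1C(=O)C(F)(F)F`. The step drawn here, read from left to right, is a 1,3-dipolar cycloaddition of an azomethine imine to an alkyne. The three-atom chain of the azomethine imine runs through C1, N4 and N6. C1 is a methylene end with two hydrogens, double-bonded to N4. N4 carries a methyl group and the formal positive charge. N6, single-bonded to N4, carries the formal negative charge and bears a trifluoroacetyl group, with the carbonyl carbon directly on N6 and the three fluorines on the carbon beyond it. The alkyne is terminal, and C9-C2 is its triple bond. C2 bears one hydrogen, and C9 bears a benzene ring with a chlorine at the position opposite C9. Two bonds form between the molecules. C1-C9 joins the methylene end to the aryl-bearing alkyne carbon, and N6-C2 joins the acylated nitrogen to the terminal alkyne carbon. C1-N4 drops to a single bond, and C9-C2 drops to a double bond, which lies in the new five-membered ring of the product. That ring is neutral at N4 and N6, with C1 now a methylene between N4 and C9. Barriers from the separated molecules, in electronic energy, in the gas phase, on geometries optimised at B3LYP-D3(BJ)/def2-SVP. +4.3 kcal/mol: by so much this step's barrier moves from B3LYP-D3(BJ)/def2-SVP, 7.7 kcal/mol, to B3LYP-D3(BJ)/def2-TZVP, 12.0 kcal/mol. In its class 392 steps are computed alike, median move +4.2 kcal/mol; the middle eight tenths reach from +3.2 kcal/mol to +5.2 kcal/mol: this step lies inside that span. For a next step computed alike, put the B3LYP-D3(BJ)/def2-TZVP barrier at the B3LYP-D3(BJ)/def2-SVP barrier plus the class's median, allowance 1.0 kcal/mol: no fewer than eight of ten counted steps lay within the allowance. Left as it stands, this step's 7.7 kcal/mol at B3LYP-D3(BJ)/def2-SVP lies 4.3 kcal/mol from its barrier at B3LYP-D3(BJ)/def2-TZVP; adding the median gives 11.9 kcal/mol and leaves 0.1 kcal/mol: within the allowance. The 392 steps counted include this step.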